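Which bonds change in the step `CC(C)[SiH2:4][C:5](C)=[O:3]>>CC(C)[SiH2:4][O:3][C:5]C`, and what stands on each of its two sides? The bond Si4-O3 has to be made and the bond Si4-C5 has to be broken. As drawn, from left to right, this step is a 1,2-shift of silicon from carbon to oxygen in an acylsilane. On the left stands `C[C:5](=[O:3])[SiH2:4]C(C)C`, which has a carbonyl group: C5 is doubly bonded to O3, singly bonded to Si4 and carries a methyl group, while Si4 carries an isopropyl group and two hydrogens. On the right stands `C[C:5][O:3][SiH2:4]C(C)C`, in which O3 bridges Si4 and C5. O3 is a terminal atom on the left and has two single bonds on the right, one of them the new bond to Si4. C5-O3 drops to a single bond. C5 ends with two bonds and no hydrogen, which makes it a carbene carbon as drawn. One molecule stands on each side, the two are isomers, and neither carries a formal charge. Throughout this class one molecule becomes another; the two reaction energies told here are taken between the reactant and the product, each at its lowest located minimum, as the product side's energy less the reactant side's; a single level serves throughout, B3LYP-D3(BJ)/def2-SVP in the gas phase, for geometries and harmonic frequencies too. This step's reaction energy is 33.2 kcal/mol in electronic energy and 32.4 kcal/mol with zero-point energy: a correction of -0.8 kcal/mol. Every vibration keeps some energy even at absolute zero, its zero-point energy; the number of molecules stays the same, so no free motion is traded for vibration: the correction comes from vibrations that have grown stiffer or softer. Class aside, over 14,077 computed steps in which one molecule becomes another, none larger than 26 non-hydrogen atoms, the corrections centre on a median of 0.0 kcal/mol, with four in five between -0.9 kcal/mol and +1.8 kcal/mol; a step of an unknown class can go by its electronic reaction energy alone, give or take 1.8 kcal/mol. In this one class 105 steps are counted: median correction -0.7 kcal/mol, four fifths of them between -0.9 kcal/mol and -0.3 kcal/mol; the step told here stands inside that range. For a further step of the class: take 0.7 kcal/mol off its electronic reaction energy to obtain the one with zero-point energy; margin 0.4 kcal/mol (how far that range reaches from its median); such a margin covers the correction alone and says nothing of how accurate either reaction energy is. Here the rule by the count of molecules leaves 33.2 kcal/mol as it stands, and the calculation gives 32.4 kcal/mol: a gap of 0.8 kcal/mol, inside that rule's margin of 1.8 kcal/mol. With the class known, 33.2 kcal/mol less 0.7 kcal/mol comes to 32.5 kcal/mol, which leaves 0.1 kcal/mol to the computed 32.4 kcal/mol, inside the class's margin of 0.4 kcal/mol; on this step the class's rule is the closer of the two.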